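`Clc1ccccc1[C@@H:6]1[CH:4]=[CH:3][S:8]1>>Clc1ccccc1/[CH:6]=[CH:4]/[CH:3]=[S:8]`

`Fc1ccc([C@H:6]2[CH:4]=[CH:3][S:8]2)cc1>>Fc1ccc(/[CH:6]=[CH:4]/[CH:3]=[S:8])cc1`

One class holds both reactions shown: taken from left to right as drawn, either one is a four-electron ring opening of a 2H-thiete.

Single change between the two structures: the aryl group on C6, a 2-chlorophenyl group in the 2-chlorophenyl member, a 4-fluorophenyl group in the 4-fluorophenyl member. Left-hand side of each reaction: a four-membered ring of S8, C3, C4 and C6, with the ring double bond between C3 and C4 and with C6 as the saturated ring carbon, holding one hydrogen and the aryl group. Right-hand side of each: an open chain running from the aryl-bearing C6 through C4 to C3, with S8 as a terminal sulfur on C3. The bond changes are the same for both members. S8-C6 breaks, which opens the ring. S8-C3 rises to a double bond. C4-C6 rises to a double bond. C3-C4 drops to a single bond. Where the changed group sits: directly on C6, an atom whose bonds change, on both sides of the arrow. On the left C6 holds S8 and C4; on the right it holds C4 alone, through the new double bond. Within the group, the chlorine stands on the aryl carbon next to the one bonded to C6, the fluorine on the aryl carbon opposite that one.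

The structures of reactants and products were optimised once, at B3LYP-D3(BJ)/def2-SVP, and both levels use them; what is compared throughout is the electronic reaction energy in the gas phase; lower means more negative or less positive, and a lower member is named only where the two differ by more than 1.0 kcal/mol; one definition serves both members: right-hand side less left-hand side, taken between the reactant and the product, each at its lowest located minimum.

The 2-chlorophenyl member's reaction energy at B3LYP-D3(BJ)/def2-SVP amounts to -13.7 kcal/mol, the 4-fluorophenyl member's to -14.7 kcal/mol: a difference of 1.0 kcal/mol, too close to call.

For the reaction energy at ωB97M-V/def2-TZVP the calculation returns -5.8 kcal/mol for the 2-chlorophenyl member and -7.1 kcal/mol for the 4-fluorophenyl member: a difference of 1.3 kcal/mol, and the 4-fluorophenyl member lies lower.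

On paper, the 4-fluorophenyl member's reaction forwards and the 2-chlorophenyl member's backwards add up to an exchange, whose energy is the 4-fluorophenyl member's reaction energy less the 2-chlorophenyl member's.

Putting ωB97M-V/def2-TZVP in place of B3LYP-D3(BJ)/def2-SVP shifts the 2-chlorophenyl member's reaction energy by +7.9 kcal/mol and the 4-fluorophenyl member's by +7.6 kcal/mol; the difference reads -1.0 kcal/mol at B3LYP-D3(BJ)/def2-SVP and -1.3 kcal/mol at ωB97M-V/def2-TZVP and so changes by 0.3 kcal/mol.

In this class, where 120 pairs of 97 reactions are counted, a pair's difference changes by a median of 1.1 kcal/mol, against 6.0 kcal/mol for a reaction energy alone, both as sizes; in eight pairs out of ten the change is 1.8 kcal/mol or less; 87 pairs can be ranked at B3LYP-D3(BJ)/def2-SVP, and at ωB97M-V/def2-TZVP the ranking is unchanged in 77, reversed in none and lost, as too close, in 10; the pairs counted for the class include this pair.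

If a further pair from the class is to be judged, take the difference as it stands at B3LYP-D3(BJ)/def2-SVP and use that value at ωB97M-V/def2-TZVP: eight pairs out of ten stay within 1.8 kcal/mol; the lower member stays the lower in 77 of 87 pairs that can be ranked; single reaction energies are shifted at least twice as much, 6.0 kcal/mol against 1.1 kcal/mol in the median; the accuracy of either level is not what these counts test.

This pair: a change of 0.3 kcal/mol in the difference, within the 1.8 kcal/mol that covers eight pairs in ten; and a ranking is possible at ωB97M-V/def2-TZVP (the 4-fluorophenyl member lower) but not at B3LYP-D3(BJ)/def2-SVP.

How often such an estimate holds was counted on some computed cases of the class; for further cases it may hold less often.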